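`C/[N+:1]([O-:7])=[CH:9]/c1cccc(C(F)(F)F)c1.[CH:4]#[CH:6]`

The ring to watch stands at the saddle point: five reacting atoms, N1, O7, C6, C4 and C9, in `C/[N+:1]([O-:7])=[CH:9]/c1cccc(C(F)(F)F)c1.[CH:4]#[CH:6]>>C[N:1]1[O:7][CH:6]=[CH:4][C@H:9]1c1cccc(C(F)(F)F)c1`.

The step drawn here, read from left to right, is a 1,3-dipolar cycloaddition of a nitrone to an alkyne.

Reading the left side: N1 carries a formal plus charge, a methyl group and O7, which carries a formal minus charge. N1 is double-bonded to C9, and C9 holds one hydrogen and the benzene ring with its trifluoromethyl group. C4 and C6 are the two carbons of the triple bond. Two bonds form: C9-C4 and O7-C6. C9-N1 drops to a single bond. C4-C6 is drawn triple on the left and double on the right.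

The saddle point and the minima on both sides were optimised at B3LYP-D3(BJ)/def2-SVP, and every other level below is a single point on those geometries. Open questions for later me: how high is the barrier at the geometry's own level, what does each other level give for this saddle point, and how far does each of those numbers stand from the reference?

Unless something else is named, an energy here is an electronic energy at B3LYP-D3(BJ)/def2-SVP in the gas phase and a barrier is counted from the separated molecules. The reference for these notes is an 11.6 kcal/mol barrier at B3LYP-D3(BJ)/def2-SVP in the gas phase, in electronic energy, above the separated molecules. Order from here on: one functional name after another, one basis set after another. The first single point carries a 17.0 kcal/mol barrier at B3LYP/6-31G(d)//B3LYP-D3(BJ)/def2-SVP in the gas phase, in electronic energy, above the separated molecules. The next pair opens with a 15.4 kcal/mol barrier at M06-2X/6-311+G(d,p)//B3LYP-D3(BJ)/def2-SVP in the gas phase, in electronic energy, above the separated molecules. Its partner gives a 16.9 kcal/mol barrier at M06-2X/def2-TZVP//B3LYP-D3(BJ)/def2-SVP in the gas phase, in electronic energy, above the separated molecules. The last pair opens with a 13.6 kcal/mol barrier at ωB97X-D/def2-SVP//B3LYP-D3(BJ)/def2-SVP in the gas phase, in electronic energy, above the separated molecules. Its second member gives a 17.9 kcal/mol barrier at ωB97X-D/def2-TZVP//B3LYP-D3(BJ)/def2-SVP in the gas phase, in electronic energy, above the separated molecules.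

Now the energy of the whole step, with the levels in that order. The reference here is a reaction energy of -45.0 kcal/mol at B3LYP-D3(BJ)/def2-SVP in the gas phase, in electronic energy, between the separate, relaxed molecules of the two sides. The first single point carries a reaction energy of -42.1 kcal/mol at B3LYP/6-31G(d)//B3LYP-D3(BJ)/def2-SVP in the gas phase, in electronic energy, between the separate, relaxed molecules of the two sides. The next pair opens with a reaction energy of -45.2 kcal/mol at M06-2X/6-311+G(d,p)//B3LYP-D3(BJ)/def2-SVP in the gas phase, in electronic energy, between the separate, relaxed molecules of the two sides. Its partner gives a reaction energy of -44.2 kcal/mol at M06-2X/def2-TZVP//B3LYP-D3(BJ)/def2-SVP in the gas phase, in electronic energy, between the separate, relaxed molecules of the two sides. The last pair opens with a reaction energy of -51.4 kcal/mol at ωB97X-D/def2-SVP//B3LYP-D3(BJ)/def2-SVP in the gas phase, in electronic energy, between the separate, relaxed molecules of the two sides. Its second member gives a reaction energy of -45.2 kcal/mol at ωB97X-D/def2-TZVP//B3LYP-D3(BJ)/def2-SVP in the gas phase, in electronic energy, between the separate, relaxed molecules of the two sides.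

Back to the barrier: how far does each level stand from the reference? Same order again, so the two lists can be read side by side.

For the first single point, in electronic energy in the gas phase, the change from B3LYP-D3(BJ)/def2-SVP to B3LYP/6-31G(d)//B3LYP-D3(BJ)/def2-SVP raises the barrier, counted from the separated molecules, by 5.4 kcal/mol. Next, in electronic energy in the gas phase, the change from B3LYP-D3(BJ)/def2-SVP to M06-2X/6-311+G(d,p)//B3LYP-D3(BJ)/def2-SVP raises the barrier, counted from the separated molecules, by 3.8 kcal/mol. For the partner in that pair, in electronic energy in the gas phase, the change from B3LYP-D3(BJ)/def2-SVP to M06-2X/def2-TZVP//B3LYP-D3(BJ)/def2-SVP raises the barrier, counted from the separated molecules, by 5.3 kcal/mol. In the last pair, in electronic energy in the gas phase, the change from B3LYP-D3(BJ)/def2-SVP to ωB97X-D/def2-SVP//B3LYP-D3(BJ)/def2-SVP raises the barrier, counted from the separated molecules, by 2.0 kcal/mol. And for its second member, in electronic energy in the gas phase, the change from B3LYP-D3(BJ)/def2-SVP to ωB97X-D/def2-TZVP//B3LYP-D3(BJ)/def2-SVP raises the barrier, counted from the separated molecules, by 6.3 kcal/mol.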